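In the step `C/[CH:7]=[CH:6]\C.N#[C:4][O:8]O>>C[CH:7]([O:8]O)[CH:6](C)[C:4]#N`, which bonds change, and how far does its barrier depend on the kind of calculation?

The bonds C6-C4 and C7-O8 have to be made, and O8-C4 has to be broken. In this step, as in every member of its class, a carbon-carbon bond forms, a carbon-oxygen bond forms, a carbon-oxygen bond breaks and a carbon-carbon double bond becomes a single bond; the members are steps that start from two molecules, all from a public data set and recomputed here. Membership goes by the changing bonds and by which of them share an atom, not by what else the molecules bear; the largest member has 10 non-hydrogen atoms.

Let us take the two molecules in turn. The first, `C/[CH:7]=[CH:6]\C`, is an alkene of four carbons: C6 and C7 are joined by the double bond, each carries one hydrogen and one methyl group, and the drawing places the two methyl groups cis. The partner, `N#[C:4][O:8]O`, is a short open chain. C4 carries a nitrogen through a triple bond and is joined by a single bond to O8; O8 carries a second oxygen, and that oxygen bears a hydrogen. C4 is thus the carbon of a cyano group, and O8 belongs to a hydroperoxy group. Breaking O8-C4 parts the chain into these two groups, and C6-C7 drops to a single bond. At the saddle point C4, C6, C7 and O8 form a ring of four atoms. New in the product, `C[CH:6]([C:4]#N)[CH:7](C)[O:8]O`, are the two substituents: C6 now bears the cyano group through C4 and C7 the hydroperoxy group through O8, each beside its methyl group and hydrogen.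

Barriers from the separated molecules, in electronic energy, in the gas phase, on geometries optimised at B3LYP-D3(BJ)/def2-SVP. Between B3LYP/def2-SVP and B3LYP-D3(BJ)/def2-SVP this step's barrier moves by -5.2 kcal/mol: from 35.3 kcal/mol to 30.1 kcal/mol. That move has a median of -6.4 kcal/mol in its class (179 steps computed alike) and runs from -8.1 kcal/mol to -5.2 kcal/mol in eight of ten: this step lies at the upper edge of that span. With the median of the class added, the barrier at B3LYP/def2-SVP met the one at B3LYP-D3(BJ)/def2-SVP within 1.7 kcal/mol in eight of ten or more of the counted steps; the same sum and allowance serve for a next step computed alike. Taken as it is, this step's barrier at B3LYP/def2-SVP misses the one at B3LYP-D3(BJ)/def2-SVP by 5.2 kcal/mol; the class's median added gives a sum of 28.9 kcal/mol, 1.2 kcal/mol away: within the allowance. This step is one of the 179 steps counted.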